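`C[CH:2]=[CH2:10].Fc1ccc([C:7](=[O:6])[O:3][OH:1])cc1`

Look at the two molecules as drawn, and start with what sits on the reacting atoms. In the alkene, C2 carries a methyl group, and C10, the other alkene carbon, is a methylene end. In the peracid, O1 carries H1 and is bonded to O3. O3 sits on the carbonyl carbon C7, which also holds O6 and a benzene ring with a fluorine in the para position.

Here is the step: `C[CH:2]=[CH2:10].Fc1ccc([C:7](=[O:6])[O:3][OH:1])cc1>>C[C@H:2]1[CH2:10][O:1]1.Fc1ccc([C:7]([OH:6])=[O:3])cc1`. The step drawn here, read from left to right, is an epoxidation of an alkene by a peracid (the Prilezhaev reaction).

What must change? C10-O1 and C2-O1 form, H1-O6 forms, and O1-H1 and O1-O3 break. So O1 leaves the peracid for the alkene carbons, and H1 moves over to O6.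

What would you expect from these structures? The alkene should attack O1 as a nucleophile. The forecaster reasoned that the fluorine would make O3 a better leaving group and so lower the barrier. It reasoned that the transfer of H1 to O6 would cost little. It reasoned that this kind of functional would underestimate barriers as well. The forecaster argued that O1 would couple the two main events at that atom. The growth of C2-O1 and the cleavage of O1-O3 should therefore run together. The forecaster pictured a central transition state. The path should run in one stage through that single transition state.

Now to the calculation. The setting, unless another is named: electronic energy, B3LYP-D3(BJ)/def2-SVP, the gas phase, with a barrier measured from the complex of the two partners. Bond orders are Wiberg bond orders in the IAO basis.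

Look at the bonds around O1: at 1% of the stretch of the path in which the bonds change, the electronic energy at B3LYP-D3(BJ)/def2-SVP in the gas phase is 8.6 kcal/mol above the complex of the two partners, with C10-O1 at 2.46 Å (bond order 0.05), C2-O1 at 2.45 Å (0.05), H1-O6 at 1.73 Å (0.10), O1-H1 at 0.99 Å (0.75), O1-O3 at 1.48 Å (0.91).

Where does the transition state lie? 41% of the stretch of the path in which the bonds change lies before the transition state.

How high is it? The calculation gives a 26.7 kcal/mol barrier above the complex of the two partners, in electronic energy at ωB97M-V/def2-TZVP//B3LYP-D3(BJ)/def2-SVP in the gas phase. On the path itself, the climb comes to an 18.4 kcal/mol barrier above the complex of the two partners, in electronic energy at B3LYP-D3(BJ)/def2-SVP in the gas phase. The blind forecast of 14.0 kcal/mol for the barrier in electronic energy above the complex of the two partners at B3LYP-D3(BJ)/def2-SVP in the gas phase lies 4.4 kcal/mol under the calculated value.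

As for its place among the bonds, the blind forecast that the transition state would be central does not hold: at the transition state the several forming and breaking bonds stand, on average, at 28% of their change in bond order; under 40% counts as early and over 60% as late, so it is early; the per cent of the stretch measures something else, the place on the way.

And the sequence of the bonds? Along the path O1-H1 lags behind O1-O3. O1-O3 reaches half of its change at 43% of the stretch of the path in which the bonds change, and O1-H1 reaches half of its change at 83% of that stretch. For the two bonds at H1, along the path H1-O6 and O1-H1 change together. On the pairing of C2-O1 with O1-O3, the blind forecast that the two bonds would change together along the path has the numbers leaning against it: the bond orders below put O1-O3 ahead, though its lead is not wide enough on every measure for a firm call. The forecast that the path would run in one stage holds: along the path the bonds change in one stage.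

Now follow H1 between O1 and O6: at 73% of the stretch of the path in which the bonds change, the electronic energy at B3LYP-D3(BJ)/def2-SVP in the gas phase is 5.7 kcal/mol above the complex of the two partners, with C10-O1 at 1.75 Å (bond order 0.70), C2-O1 at 1.80 Å (0.62), H1-O6 at 1.46 Å (0.29), O1-H1 at 1.11 Å (0.57), O1-O3 at 2.12 Å (0.15).

At 73% of that stretch the path is not yet at its end: the energy there lies 61.8 kcal/mol above the minimum at the product end of the path. The step has a reaction energy that comes to -56.1 kcal/mol between the minima at the two ends of the path, in electronic energy at B3LYP-D3(BJ)/def2-SVP in the gas phase.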